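`Clc1ccc([C:2]([CH:7]=[C:3]=[O:9])=[O:10])cc1.C[C:1](C(F)(F)F)=[O:5]>>C[C@@:1]1(C(F)(F)F)[O:10][C:2](c2ccc(Cl)cc2)=[CH:7][C:3](=[O:9])[O:5]1`

`Fc1cccc([C:2]([CH:7]=[C:3]=[O:9])=[O:10])c1.C[C:1](C(F)(F)F)=[O:5]>>C[C@:1]1(C(F)(F)F)[O:10][C:2](c2cccc(F)c2)=[CH:7][C:3](=[O:9])[O:5]1`

As drawn, from left to right, either reaction is a [4+2] cycloaddition of an alpha-oxoketene with a carbonyl compound to a 1,3-dioxin-4-one.

The single change between the two structures is the aryl group on C2: a 4-chlorophenyl ring in the 4-chlorophenyl member, a 3-fluorophenyl ring in the 3-fluorophenyl member. Everything else in the drawings is the same, apart from the configuration drawn at C1 in the products, which is arbitrary, as each reaction gives both enantiomers. In each ketene, C2 is a ketone carbon bearing O10, and C7, a carbon with one hydrogen, links C2 to C3, the ketene carbon that bears O9. The partner in each reaction is one ketone: C1 carries a methyl group, a trifluoromethyl group and O5.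

Two new bonds form, O10-C1 and C3-O5, and as drawn no bond breaks. C2-C7 rises to a double bond. O10-C2 drops to a single bond. C7-C3 drops to a single bond. C1-O5 drops to a single bond.

The aryl ring stands directly on C2, which takes on no new partner but is bonded to O10, an atom that gains a bond. The halogen sits further off. In the 4-chlorophenyl member, the chlorine is on the ring carbon opposite the one attached to C2. In the 3-fluorophenyl member, one ring carbon lies between the carbon bearing the fluorine and the one attached to C2.

Each product holds a six-membered ring with two ring oxygens. Going round it, the atoms run C1, O10, C2, C7, C3, O5. C3 bears O9 as a carbonyl oxygen, and C1 keeps its methyl and trifluoromethyl groups.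

At 1.0 kcal/mol or less a gap counts as too close to call; electronic energy and the gas phase apply to every barrier here; the geometries come from B3LYP-D3(BJ)/def2-SVP for both levels; a barrier means, for both members, the height above the separated molecules.

The 4-chlorophenyl member comes to a barrier of 5.2 kcal/mol at M06-2X/def2-TZVP, the 3-fluorophenyl member to one of 3.8 kcal/mol; the gap is 1.4 kcal/mol, and the lower barrier is the 3-fluorophenyl member's.

The barriers at ωB97M-V/def2-TZVP are 3.6 kcal/mol for the 4-chlorophenyl member and 2.2 kcal/mol for the 3-fluorophenyl member; between the two lies a gap of 1.4 kcal/mol, the 3-fluorophenyl member being the lower.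

The barriers move by -1.6 kcal/mol for the 4-chlorophenyl member and by -1.6 kcal/mol for the 3-fluorophenyl member between M06-2X/def2-TZVP and ωB97M-V/def2-TZVP; the gap, the 3-fluorophenyl member's barrier less the 4-chlorophenyl member's, stays at -1.4 kcal/mol: unchanged to the tenth.

Taking the counted pairs of the class together, 628 pairs of 377 reactions, the sizes of the moves have these medians: 1.3 kcal/mol for a barrier, 0.3 kcal/mol for a gap; for eight of ten gaps the move is 0.6 kcal/mol or less; the order that is called at M06-2X/def2-TZVP, in 302 pairs, stands at ωB97M-V/def2-TZVP in 245, is turned round in none and is too close to call in 57; the count takes in this pair too.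

For a further pair of this class, carry the gap over from M06-2X/def2-TZVP to ωB97M-V/def2-TZVP unchanged and allow 0.6 kcal/mol, which covers eight cases of ten; the barriers themselves move at least twice as far: 1.3 kcal/mol in the median against 0.3 kcal/mol; how true either level is lies outside these numbers.

Here the gap moves by 0.0 kcal/mol, which is within the allowance of 0.6 kcal/mol; and the order stands: the lower barrier is the 3-fluorophenyl member's at M06-2X/def2-TZVP and at ωB97M-V/def2-TZVP.

How often such an estimate holds was counted on some computed cases of the class; for further cases it may hold less often.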